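To the forecaster, `COC(OC)c1ccc(-[c:7]2[n:6][n:2][n:5](C)[n:9]2)o1>>COC(OC)c1ccc([C:7]#[N+:9][N-:5]C)o1.[N:6]#[N:2]` was first of all a ring that had to give up dinitrogen and leave three atoms behind. As drawn, from left to right, this step is a loss of dinitrogen from a 2,5-disubstituted tetrazole to a nitrile imine.

What can be read off the drawing? The ring has five atoms: C7, N6, N2, N5 and N9. C7 bears the furan ring, which also carries a dimethoxymethyl group, and N5 bears the methyl group. C7-N6 and N5-N2 break, so N6 and N2 leave as dinitrogen, while C7, N9 and N5 stay joined as a chain.

What would such a step cost? The forecaster reasoned that destroying the ring should be expensive. It also expected the nitrile imine to be a high-energy species. The forecaster thought that the furan ring should help somewhat, since the developing polarization should spread into it. It still expected a costly step.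

How should the two bonds stretch? The forecaster judged C7-N6 to be the weaker partner, and it expected that bond to be considerably elongated. The forecaster reasoned that N5-N2 should benefit from the lone pair of the methylated nitrogen and stretch less. And where should the saddle point lie? The forecaster pictured both bonds broken to a comparable but incomplete extent, and it expected a transition state roughly midway along the path.

Each of these claims needs its own number, and the height of the climb comes first. Unless something else is named, an energy here is an electronic energy at ωB97M-V/def2-TZVP on geometries from B3LYP-D3(BJ)/def2-SVP in the gas phase, and a barrier is counted from the reactant at its lowest located minimum. The calculation gives a 51.1 kcal/mol barrier in electronic energy above the reactant at its lowest located minimum at ωB97M-V/def2-TZVP//B3LYP-D3(BJ)/def2-SVP in the gas phase. The blind forecast of 38.0 kcal/mol for the barrier in electronic energy above the reactant at its lowest located minimum at ωB97M-V/def2-TZVP//B3LYP-D3(BJ)/def2-SVP in the gas phase lies 13.1 kcal/mol under the calculated value.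

What about the far side of the path? The two sides of the drawing are separated by a reaction energy of 24.9 kcal/mol in electronic energy between the separate, relaxed molecules of the two sides at ωB97M-V/def2-TZVP//B3LYP-D3(BJ)/def2-SVP in the gas phase.

Now the geometry: how far must each ring bond stretch? The optimised structures have C7-N6 at 1.36 Å at the reactant end of the path and C7-N6 at 1.81 Å at the transition state. The forecast of 2.05 Å for C7-N6 is 0.24 Å longer than the calculated value. The second breaking bond appears as N5-N2 at 1.33 Å at the reactant end of the path and N5-N2 at 2.09 Å at the transition state. The forecast of 1.85 Å for N5-N2 is 0.24 Å shorter than the calculated value.

A distance alone leaves open how much bonding survives at that point, so a second measure is needed. Bond orders are Wiberg bond orders in the IAO basis and charges are IAO charges, at B3LYP-D3(BJ)/def2-SVP. The bond order of C7-N6 at the transition state, 0.53, is larger than that of N5-N2, 0.37. Elsewhere in the ring the saddle point has a bond order of 1.81 for C7-N9 at the transition state, a bond order of 2.48 for N2-N6 and a bond order of 1.43 for N9-N5.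

What happens to the atom that carries the methyl group? The computed charges are 0.15 e on N5 at the reactant end of the path and -0.15 e on N5 at the transition state.

How far have the two breaking bonds come? C7-N6 stands at 60% of its change in bond order, and N5-N2 stands at 72% of its change in bond order. On average the two breaking bonds stand at 66% of their change in bond order, and the calculation adds a synchronicity of 0.91 at the transition state. The path runs in one stage. That leaves the place of the saddle point along this path: the blind forecast that the transition state would be central does not hold: the saddle point is late.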